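`COc1ccc([C:1]#[N+:8][S-:3])cc1.C[C:4]#[C:9]Br>>COc1ccc(-[c:1]2[n:8][s:3][c:9](Br)[c:4]2C)cc1`

`Fc1ccccc1[C:1]#[N+:8][S-:3].C[C:4]#[C:9]Br>>C[c:4]1[c:1](-c2ccccc2F)[n:8][s:3][c:9]1Br`

One class holds both reactions shown: taken from left to right as drawn, either one is a 1,3-dipolar cycloaddition of a nitrile sulfide to an alkyne.

The aryl group on C1 is the single change: the 4-methoxyphenyl member carries a 4-methoxyphenyl ring there, the 2-fluorophenyl member a 2-fluorophenyl ring. Left-hand side, both members: two separate molecules. One is the nitrile sulfide, a chain of C1, N8 and S3 with a triple bond C1-N8, a formal plus charge on N8 and a formal minus charge on S3. The other is the same alkyne in both members, with a triple bond C4-C9, a methyl group on C4 and bromine on C9. Right-hand side, both members: one molecule, with a new five-membered ring of sulfur, nitrogen and three carbons. Formal charges are gone from the drawing. New bonds, the same in both members: C1-C4 forms and S3-C9 forms, and the ring runs C1, N8, S3, C9, C4. Nothing breaks as drawn; C1-N8 and C4-C9, each drawn triple on the left-hand side, are ring bonds on the right-hand side. Now the group's place. On both sides the aryl group stands directly on C1, an atom that takes a new bond. In the 2-fluorophenyl member the fluorine stands on the aryl carbon next to the one bonded to C1. In the 4-methoxyphenyl member the methoxy group stands on the aryl carbon opposite the one bonded to C1. Neither of these two stands on an atom whose bonds change.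

For both members the reaction energy is taken between the separate, relaxed molecules of the two sides, right-hand side less left-hand side; the four reaction energies are electronic energies, computed for the gas phase; the four numbers rest on the structures optimised at B3LYP-D3(BJ)/def2-SVP; a difference of 1.0 kcal/mol or less is too close to call; above that, the lower reaction energy is the more negative or less positive one.

The reaction energies at B3LYP/def2-SVP are -68.7 kcal/mol (the 4-methoxyphenyl member) and -70.7 kcal/mol (the 2-fluorophenyl member); the difference comes to 2.0 kcal/mol, and the lower value belongs to the 2-fluorophenyl member.

For the reaction energy at B3LYP-D3(BJ)/def2-SVP the calculation returns -78.8 kcal/mol for the 4-methoxyphenyl member and -80.7 kcal/mol for the 2-fluorophenyl member; the 2-fluorophenyl member's reaction energy is the lower of the two, by 1.9 kcal/mol.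

The difference, the 2-fluorophenyl member's reaction energy less the 4-methoxyphenyl member's, is what a formal exchange would cost or give: the 2-fluorophenyl member's reaction forwards together with the 4-methoxyphenyl member's backwards.

The 4-methoxyphenyl member's reaction energy shifts by -10.1 kcal/mol between B3LYP/def2-SVP and B3LYP-D3(BJ)/def2-SVP; the 2-fluorophenyl member's shifts by -10.0 kcal/mol; the difference between the two changes by 0.1 kcal/mol, from -2.0 kcal/mol to -1.9 kcal/mol.

From 281 reactions of this class 363 pairs were formed and counted: one reaction energy shifts by 8.2 kcal/mol and a pair's difference by 0.3 kcal/mol (median sizes); in eight pairs out of ten the difference changes by 0.9 kcal/mol at most; a lower member is named at B3LYP/def2-SVP in 216 pairs; at B3LYP-D3(BJ)/def2-SVP that member stays lower in 176, gives way in none, and the call is too close in 40; that count includes this pair.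

For one more pair from the class, carry the difference at B3LYP/def2-SVP over unchanged; eight times out of ten the difference at B3LYP-D3(BJ)/def2-SVP lies within 0.9 kcal/mol of that; the lower member stays the lower in 176 of 216 pairs that can be ranked; one reaction energy alone shifts by 8.2 kcal/mol in the median, at least double the 0.3 kcal/mol of a difference; the 0.9 kcal/mol reflects how the differences scatter, not how accurate either level is.

This pair's own difference changes by 0.1 kcal/mol between the two settings, within the rule's 0.9 kcal/mol; the 2-fluorophenyl member stays the lower member, at B3LYP/def2-SVP and at B3LYP-D3(BJ)/def2-SVP.

How often such an estimate holds was counted on some computed cases of the class; for further cases it may hold less often.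

On the same geometries the more reliable ωB97M-V/def2-TZVP gives reaction energies of -86.0 kcal/mol for the 4-methoxyphenyl member and -88.7 kcal/mol for the 2-fluorophenyl member.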